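`N#C[CH:5]([C-:7]=[NH2+:2])[C:3](N)=O`

C3-C7 has to form and C3-C5 has to break, in this reaction as drawn: `N#C[CH:5]([C-:7]=[NH2+:2])[C:3](N)=O>>N#C/[CH:5]=[C:7](\[C:3](N)=O)[NH2:2]`. A class here gathers steps in which the same bonds change; in this step a carbon-carbon bond forms, a carbon-carbon bond breaks, a carbon-carbon single bond becomes a double bond and a carbon-nitrogen double bond becomes a single bond; its fellow members are steps that start from one molecule, from a public data set, recomputed here. Membership goes by the changing bonds and by which of them share an atom, not by what else the molecule bears; the largest member has 10 non-hydrogen atoms. The reactant is a neutral open-chain molecule with two formal charges inside it. C5 is a saturated carbon bearing one hydrogen, a cyano group, C7 and C3. C3 is the carbonyl carbon of a primary amide group, with its oxygen and its amino nitrogen attached, and it is joined to the chain through C5 alone. C7 bears no hydrogen: it has a formal negative charge and is bonded only to C5 and, by a double bond, to N2. N2 carries two hydrogens and a formal positive charge. The amide carbon C3 starts on C5 and ends on C7, its neighbour. At the saddle point three of the four labelled atoms form a ring, and the fourth lies outside it. C7-N2 drops to a single bond and C7-C5 rises to a double bond. The product has no formal charges. Its new carbon-carbon double bond joins C5, which now bears the cyano group and one hydrogen, to C7, which now bears the amide group and an amino group made of N2 and its two hydrogens. Counted from the minimum at the reactant end of the path: electronic energies, gas phase, geometries from B3LYP-D3(BJ)/def2-SVP throughout. From B3LYP-D3(BJ)/def2-SVP to ωB97M-V/def2-TZVP this step's barrier goes from 36.4 kcal/mol to 39.4 kcal/mol: by +3.0 kcal/mol. That move has a median of +3.5 kcal/mol in its class (137 steps computed alike) and runs from +1.8 kcal/mol to +5.4 kcal/mol in eight of ten: this step lies inside that span. The barrier at B3LYP-D3(BJ)/def2-SVP with the class's median added came within 1.9 kcal/mol of the barrier at ωB97M-V/def2-TZVP in eight of ten or more of these steps: allow for as much on a next step of the class. For this step the sum of 36.4 kcal/mol and the median is 39.9 kcal/mol; the barrier at ωB97M-V/def2-TZVP is 39.4 kcal/mol, 0.5 kcal/mol away, within the allowance; without the median the distance is 3.0 kcal/mol. This step is one of the 137 steps counted.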